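Which of the two orientations open to the cycloaddition of the nitrile ylide `C[C:5]#[N+:8][CH2-:7]` with the enol carbonate `COC(=O)O[CH:6]=[C:2](C)C` has the lower barrier?

The answer starts from the atoms as drawn. In the ylide, C5 carries a methyl group and is joined to N8, which bears the formal positive charge. N8 is joined in turn to C7, a methylene end with the formal negative charge. In the alkene, C6 carries one hydrogen and the oxygen of the carbonate group, while C2 carries two methyl groups. C2 and C6 share the double bond, so each end of the ylide can reach either alkene carbon. The question comes down to which alkene carbon takes C5 and which takes C7.

Two bonds form in each orientation, C2-C6 drops to a single bond, and C5-N8 drops from a triple to a double bond. The methyl-bearing carbon at substituted carbon path joins C5 to C2 and C7 to C6: `C[C:5]#[N+:8][CH2-:7].COC(=O)O[CH:6]=[C:2](C)C>>COC(=O)O[C@H:6]1[CH2:7][N:8]=[C:5](C)[C:2]1(C)C`. The methyl-bearing carbon at unsubstituted carbon path joins C5 to C6 and C7 to C2: `C[C:5]#[N+:8][CH2-:7].COC(=O)O[CH:6]=[C:2](C)C>>COC(=O)O[C@@H:6]1[C:5](C)=[N:8][CH2:7][C:2]1(C)C`. Both paths take their names from where C5 lands: C2 is the more substituted carbon and C6 the less substituted one, which is all that "substituted" and "unsubstituted" mean in these names. Each product holds a ring of five atoms. One product places C5 and its methyl group beside C2 and its two methyl groups; the other places C5 beside C6 and its carbonate oxygen.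

The forecaster reasoned that the carbonate oxygen would be a weak donor. The forecaster argued that a bond between C5 with its one methyl and C2 with its two methyls should carry a heavy cost. The forecaster expected that this cost would outweigh any matching of those two carbons as partners. The forecaster thought that C5 would find its nucleophilic character best rewarded at C6 and that the small methylene end C7 would suit C2 best. The forecaster expected that the methyl-bearing carbon at unsubstituted carbon path would have the lower barrier.

What follows is electronic energy at ωB97M-V/def2-TZVP on geometries from B3LYP-D3(BJ)/def2-SVP in the gas phase, with each barrier counted from the separated molecules, wherever nothing else is named. On the two barriers, the blind forecast that the methyl-bearing carbon at unsubstituted carbon path would have the lower barrier does not hold: the barrier in electronic energy above the separated molecules at ωB97M-V/def2-TZVP//B3LYP-D3(BJ)/def2-SVP in the gas phase on the methyl-bearing carbon at unsubstituted carbon path, 9.1 kcal/mol, and that on the methyl-bearing carbon at substituted carbon path, 9.2 kcal/mol, are about the same.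

Each barrier belongs to a saddle point, and the geometries come next. One saddle point has lengths of 2.38 Å for C5-C2 and 2.48 Å for C7-C6 at the transition state of the methyl-bearing carbon at substituted carbon path. The other has lengths of 2.39 Å for C5-C6 and 2.48 Å for C7-C2 at the transition state of the methyl-bearing carbon at unsubstituted carbon path.

How far have the forming bonds come at these two points? The bond orders are of Wiberg's kind, in the IAO basis, at B3LYP-D3(BJ)/def2-SVP. With bond orders of this kind, C7-C6 and C5-C2 are about equally far along at the transition state of the methyl-bearing carbon at substituted carbon path. Likewise, at the transition state of the methyl-bearing carbon at unsubstituted carbon path, C5-C6 and C7-C2 are about equally far along. Along the reaction coordinate, the transition state is early in both paths. Side by side, the two paths are about the same in the mean share of their change in bond order that the two forming bonds have made and the synchronicity, all at the transition state.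

The energies now return as a single gap: the barrier in electronic energy above the separated molecules at ωB97M-V/def2-TZVP//B3LYP-D3(BJ)/def2-SVP in the gas phase of the methyl-bearing carbon at substituted carbon path and that of the methyl-bearing carbon at unsubstituted carbon path lie 0.1 kcal/mol apart, which counts as about the same. The methyl-bearing carbon at unsubstituted carbon path and the methyl-bearing carbon at substituted carbon path lie too close to name a winner. Across the whole reaction, the reaction energy in electronic energy between the separate, relaxed molecules of the two sides at ωB97M-V/def2-TZVP//B3LYP-D3(BJ)/def2-SVP in the gas phase on the methyl-bearing carbon at unsubstituted carbon path, -76.8 kcal/mol, and that on the methyl-bearing carbon at substituted carbon path, -77.1 kcal/mol, are about the same. Back at the two saddle points, the barrier in electronic energy above the separated molecules at B3LYP-D3(BJ)/def2-SVP in the gas phase on the methyl-bearing carbon at unsubstituted carbon path, 5.8 kcal/mol, and that on the methyl-bearing carbon at substituted carbon path, 6.3 kcal/mol, are about the same.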